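Start from the drawing, `C/[C:8](=[CH:7]/[C:2](C(F)(F)F)=[O:3])[O:6][C:9](=O)c1cccc([N+](=O)[O-])c1>>C[C:8](/[CH:7]=[C:2](/C(F)(F)F)[O:3][C:9](=O)c1cccc([N+](=O)[O-])c1)=[O:6]`: O3-C9 forms and O6-C9 breaks. As drawn, from left to right, this step is a 1,5-shift of an acyl group between the two oxygens of an enol ester of a 1,3-dicarbonyl compound. What moves? C9 is the carbonyl carbon of the acyl group, and the benzene ring on it carries a nitro group. What does C9 leave, and what does it reach? O6 sits on C8, which also carries a methyl group. O3 sits on C2, which also carries the trifluoromethyl group. C7, with its one hydrogen, stands between C8 and C2.

What else has to change? The drawing tells you: C8-O6 rises to a double bond, C2-C7 rises to a double bond, O3-C2 drops to a single bond, and C7-C8 drops to a single bond.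

So what does the transition state look like? Take the distances from C9 to the two oxygens. The path starts with an O6-C9 distance of 1.38 Å at the reactant end of the path and ends with an O3-C9 distance of 1.39 Å at the product end of the path. Between these ends, the optimised structure has lengths of 1.76 Å for O3-C9 and 1.76 Å for O6-C9 at the transition state.

How far has each bond come? You need one convention here: by bond order is meant the Wiberg bond order in the IAO basis, by charge the IAO charge, at B3LYP-D3(BJ)/def2-SVP. The calculation finds an O3-C9 bond order of 0.46 at the transition state and an O6-C9 bond order of 0.46. O3-C9 has made 47% of its change in bond order, and O6-C9 has made 54% of its change in bond order. The two forming and breaking bonds have made 50% of their change in bond order on average. The saddle point is central, and the path has a single stage.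

Now turn to the chain between the oxygens. There you find a C8-O6 bond order of 1.44 at the transition state and an O3-C2 bond order of 1.39. The carbon-carbon links show a C2-C7 bond order of 1.42 and a C7-C8 bond order of 1.30.

What happens to the charges on the three atoms in the exchange? The carbon that moves has 0.52 e on C9 at the reactant end of the path and 0.53 e on C9 at the transition state. The oxygen that gives up C9 has -0.32 e on O6 at the reactant end of the path and -0.38 e on O6 at the transition state. The oxygen that receives it has -0.39 e on O3 at the reactant end of the path and -0.37 e on O3 at the transition state.

How high is the climb? For the energies, barriers are counted from the minimum at the reactant end of the path; unless something else is named they are given in electronic energy, in the gas phase, at ωB97M-V/def2-TZVP//B3LYP-D3(BJ)/def2-SVP. The computed step has a 17.5 kcal/mol barrier in electronic energy above the minimum at the reactant end of the path at ωB97M-V/def2-TZVP//B3LYP-D3(BJ)/def2-SVP in the gas phase. And where does the step end? The profile closes with a reaction energy in electronic energy between the minima at the two ends of the path at ωB97M-V/def2-TZVP//B3LYP-D3(BJ)/def2-SVP in the gas phase that comes to 0.1 kcal/mol.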